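`CC(C)(C)O[C:6]([CH2:9][O:4][CH:2]=[CH2:1])=[CH2:7]`

Six atoms make up the ring in which the bonds change, and at the transition state this ring is a chair: C1, C2, O4, C9, C6 and C7, in that order around it. The reactant is `[CH2:1]=[CH:2][O:4][CH2:9][C:6](=[CH2:7])OC(C)(C)C`, an open-chain molecule with two ether oxygens. O4 links a vinyl group, made up of the terminal methylene carbon C1 and the methine carbon C2, to the methylene carbon C9. C9 is bonded to C6, and C6 carries a terminal methylene carbon, C7, through a double bond. The second ether oxygen sits on C6 and bears a tert-butyl group. This tert-butoxy group is the one substituent on the reacting atoms, whose other positions hold hydrogens alone: two each on C1, C7 and C9, and one on C2. With labels on the reacting atoms, the step is `CC(C)(C)O[C:6]([CH2:9][O:4][CH:2]=[CH2:1])=[CH2:7]>>CC(C)(C)O[C:6](=[CH2:9])[CH2:7][CH2:1][CH:2]=[O:4]`. In this step C1-C7 forms between the two terminal carbons of the reactant, and O4-C9 breaks. In the same step C2-O4 rises to a double bond and C9-C6 rises to a double bond, while C1-C2 drops to a single bond and C6-C7 drops to a single bond. The product is `[CH2:9]=[C:6]([CH2:7][CH2:1][CH:2]=[O:4])OC(C)(C)C`, again an open chain, now with five carbons in the sequence C2, C1, C7, C6, C9. C2 keeps its hydrogen and is the aldehyde carbon at one end of this chain, with O4 as its carbonyl oxygen. C1 and C7 are two adjacent methylene groups in the middle of the chain. The tert-butoxy group stays on C6, which is bonded to C7 on one side and carries C9 as the terminal methylene group at the other end of the chain.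

55 reactions that we have computed ourselves make up a card of this reaction's class: each, as drawn, a Claisen-type [3,3]-sigmatropic rearrangement of an allyl vinyl or allyl aryl ether, sulfide or amine, each with a path that joins its two ends; all of them are computed here along the path that passes through a chair-shaped saddle point, and start from a 5-substituted allyl vinyl ether. The level is ωB97M-V/def2-TZVP//B3LYP-D3(BJ)/def2-SVP in the gas phase, the energies are electronic, and a barrier counts from the minimum at the reactant end of the path. On the card the middle eight tenths of the barriers run from 26.8 kcal/mol to 32.8 kcal/mol, around a median of 30.3 kcal/mol. How far such an estimate carries, the members show: left out in turn and given the median of the others, they are missed by 1.9 kcal/mol on the mean; for 62% of them the estimate lies within two kcal/mol. Left out in its turn, this reaction is given 30.3 kcal/mol. Computed for this reaction itself, the barrier is 33.0 kcal/mol. This barrier lies over the upper end of the span in which eight of ten of the card's barriers lie. The estimate is 2.7 kcal/mol too low; this miss is larger than the card's mean error, 1.9 kcal/mol. At the saddle point, for C1-C7 the card's middle eight tenths run from 2.24 Å to 2.38 Å, the card's estimate is 2.32 Å, the calculated length 2.39 Å; for O4-C9 the card's middle eight tenths run from 1.82 Å to 1.93 Å, the card's estimate is 1.90 Å, the calculated length 1.91 Å. By how far its bonds have changed, this is a central transition state.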